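Bonds to break and make in `C[C:1]1=[C:4](c2cccc(F)c2)[C@@H:9]2CC[C@H:7]1[C:3]2=[O:2]>>C[C:1]1=[CH:7]CC[CH:9]=[C:4]1c1cccc(F)c1.[C-:3]#[O+:2]`: C9-C3 and C7-C3 break, and no pair of atoms that stands apart in the reactant gets a new bond. The step drawn here, read from left to right, is a cheletropic loss of carbon monoxide from a cyclic ketone to a diene.

The reactant `C[C:1]1=[C:4](c2cccc(F)c2)[C@@H:9]2CC[C@H:7]1[C:3]2=[O:2]` is a bridged bicyclic ketone. Its six-membered carbocycle runs through C1, C4, C9, two methylene groups and C7, and C3 spans that ring as a bridge of a single carbon between C9 and C7. C3 is the carbonyl carbon: its three neighbours are C7, C9 and O2. C1 and C4 are the two alkene carbons of the ring. C1 bears a methyl group, and C4 bears a phenyl ring with fluorine meta to the point of attachment. The two bridgeheads have different neighbours: C7 is bonded to the methyl-bearing C1, and C9 to the aryl-bearing C4. Each of them carries one hydrogen and one of the two methylene groups, and each is a stereocentre as drawn.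

Beyond the two bonds lost at C3, the changes are changes of bond order. C9-C4 rises to a double bond, C1-C7 rises to a double bond, and C4-C1 drops to a single bond. C3-O2 rises to a triple bond. The diene `C[C:1]1=[CH:7]CC[CH:9]=[C:4]1c1cccc(F)c1` keeps the six-membered ring, and C7 and C9 are now alkene carbons with one hydrogen each, neither of them a stereocentre. C3 leaves with O2 as carbon monoxide, `[C-:3]#[O+:2]`, drawn with a formal negative charge on C3 and a formal positive charge on O2.

The geometries come from B3LYP-D3(BJ)/def2-SVP; the barriers, electronic energies in the gas phase, count from the reactant at its lowest located minimum. Between B3LYP-D3(BJ)/def2-SVP and B3LYP-D3(BJ)/def2-TZVP this step's barrier moves by -3.0 kcal/mol: from 36.5 kcal/mol to 33.5 kcal/mol. For that change the class's median is -3.5 kcal/mol over 378 steps computed alike; eight of ten lie between -4.0 kcal/mol and -2.7 kcal/mol; this step lies inside that span. What to allow for on a next step of this class computed alike: 0.8 kcal/mol around the barrier at B3LYP-D3(BJ)/def2-SVP with the class's median added, as in eight of ten or more of these steps. For this step too the sum came within the allowance: 33.0 kcal/mol, 0.5 kcal/mol from its barrier at B3LYP-D3(BJ)/def2-TZVP.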